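`CC(=O)c1ccc([C:9]2=[C:1](Cl)[C:4](=[O:8])[C:6](=[O:5])[O:10]2)cc1>>CC(=O)c1ccc([C:9]([C:1](Cl)=[C:4]=[O:8])=[O:10])cc1.[C-:6]#[O+:5]`

`Cl[C:1]1=[C:9](c2ncco2)[O:10][C:6](=[O:5])[C:4]1=[O:8]>>[O+:5]#[C-:6].Cl[C:1]([C:9](c1ncco1)=[O:10])=[C:4]=[O:8]`

Each of the two reactions drawn here, read from left to right, is a loss of carbon monoxide from a furan-2,3-dione to an alpha-oxoketene.

The ring stays the same in both reactions, in the 4-acetylphenyl member and the oxazol-2-yl member alike: five members, four carbons and one oxygen. Read round the ring, O10 is joined to C9, C9 carries a double bond to C1, C1 holds the chlorine, C4 is a ketone carbon with O8, and C6 is the carbonyl carbon of a cyclic ester with O5, closing back onto O10. Two ring bonds break, O10-C6 and C6-C4, both of them on C6. That carbon leaves with O5 as carbon monoxide, and C6-O5 rises to a triple bond. What remains is an open chain, and no bond forms between atoms that were apart. O10-C9 rises to a double bond, giving a ketone at C9. C1-C9 drops to a single bond. C4-C1 rises to a double bond, giving the ketene unit of C1, C4 and O8, with the chlorine still on C1.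

The one change between the members is the group on C9. In the 4-acetylphenyl member it is a benzene ring with an acetyl group at the position opposite the link to C9. In the oxazol-2-yl member it is an oxazole ring, linked to C9 through the carbon between its oxygen and its nitrogen. C9 keeps all its neighbours in the reaction and stands next to O10, one end of a breaking bond. The group stays on C9, the ketone carbon of the alpha-oxoketene, and carbon monoxide is the second product.

A barrier means, for both members, the height above the reactant at its lowest located minimum; which barrier is the lower is said only for gaps over 1.0 kcal/mol; no structure is optimised anew for either level: the geometries are those of B3LYP-D3(BJ)/def2-SVP; the barriers are given in electronic energy, in the gas phase.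

At B3LYP-D3(BJ)/def2-SVP one finds a barrier of 35.0 kcal/mol for the 4-acetylphenyl member and of 33.5 kcal/mol for the oxazol-2-yl member; between the two lies a gap of 1.5 kcal/mol, the oxazol-2-yl member being the lower.

The 4-acetylphenyl member's barrier stands at 31.3 kcal/mol and the oxazol-2-yl member's at 30.4 kcal/mol at B3LYP-D3(BJ)/def2-TZVP: the two lie 0.9 kcal/mol apart, too close to call.

The change from B3LYP-D3(BJ)/def2-SVP to B3LYP-D3(BJ)/def2-TZVP moves the 4-acetylphenyl member's barrier by -3.7 kcal/mol and the oxazol-2-yl member's by -3.1 kcal/mol: the gap (the oxazol-2-yl member's barrier less the 4-acetylphenyl member's) goes from -1.5 kcal/mol to -0.9 kcal/mol and so moves by 0.6 kcal/mol.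

Among 345 counted pairs that 238 reactions of the class form, by size, the median move is 3.4 kcal/mol for a barrier and 0.2 kcal/mol for a gap, and eight gaps of ten move by 0.7 kcal/mol or less; among the 196 pairs with a called gap at B3LYP-D3(BJ)/def2-SVP the order is the same at B3LYP-D3(BJ)/def2-TZVP for 179, the other way round for none and too close to call for 17; the count takes in this pair too.

Where a further pair of the class comes in, the gap at B3LYP-D3(BJ)/def2-SVP stands for the gap at B3LYP-D3(BJ)/def2-TZVP, give or take 0.7 kcal/mol in eight cases of ten; a barrier by itself moves by 3.4 kcal/mol in the median, at least twice as far as a gap (0.2 kcal/mol); these numbers are on the change of level alone, not on how true either level is.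

This pair's own move of the gap, 0.6 kcal/mol, lies within the 0.7 kcal/mol that covers eight cases of ten; the oxazol-2-yl member has the lower barrier at B3LYP-D3(BJ)/def2-SVP; at B3LYP-D3(BJ)/def2-TZVP the two are too close to call.

How often such an estimate holds was counted on some computed cases of the class; for further cases it may hold less often.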